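Notes to self, the groups on the reacting atoms, straight from the drawing: `C[C:7]#[N+:1][O-:3].CN(C)/[CH:5]=[CH:2]/C#N>>CN(C)[C@@H:5]1[O:3][N:1]=[C:7](C)[C@H:2]1C#N`. The step drawn here, read from left to right, is a 1,3-dipolar cycloaddition of a nitrile oxide to an alkene. The nitrile oxide `C[C:7]#[N+:1][O-:3]` has a methyl group on C7, and C7 is triply bonded to N1; N1 carries the formal plus charge, and O3, bonded to N1, carries the formal minus charge. In the alkene `CN(C)/[CH:5]=[CH:2]/C#N` the dimethylamino group sits on C5 and the cyano group sits on C2, with one hydrogen on each of these two carbons. Two bonds form: C7-C2 joins the carbon bearing the methyl group to the carbon bearing the cyano group, and O3-C5 joins the oxygen to the carbon bearing the dimethylamino group. C2-C5 drops to a single bond, and C7-N1 goes from triple to double. The product `C[C:7]1=[N:1][O:3][C@@H:5](N(C)C)[C@@H:2]1C#N` has a ring of five atoms, made up of O3, N1, C7, C2 and C5, and it carries no formal charges. In it, C5 holds the ring oxygen and the dimethylamino nitrogen on one carbon. Both C5 and C2 are stereocentres as drawn. One level serves throughout, B3LYP-D3(BJ)/def2-SVP, and the energies are electronic; a solvent model enters by single points alone, on the geometries optimised in the gas phase; each barrier stands above the separated molecules. From the gas phase to a conductor-like polarizable continuum model of toluene this step's barrier goes from 7.7 kcal/mol to 9.5 kcal/mol: a change of +1.8 kcal/mol. Taking the 1,540 counted steps of the class together, the median shift of the barrier is +0.9 kcal/mol; eight of ten lie between +0.5 kcal/mol and +1.5 kcal/mol; this step is one of the counted; it lies above that span. Turning to a further step of this class, the estimate of the barrier in the conductor-like model of toluene is the value in the gas phase plus 0.9 kcal/mol; the margin on that is 0.6 kcal/mol (so far does the span reach from its median); that margin is on the change of medium alone; the margin of this class is larger than half of its median shift (0.6 kcal/mol against 0.9 kcal/mol): in eight of ten counted steps the barrier shifts the same way, by +0.5 kcal/mol at one end and +1.5 kcal/mol at the other. Worked through for this step, 7.7 kcal/mol plus 0.9 kcal/mol equals 8.6 kcal/mol; in the conductor-like model of toluene the calculation finds 9.5 kcal/mol, and that leaves 0.9 kcal/mol, outside the margin; with nothing added the gap would be 1.8 kcal/mol.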